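`C[SiH:1](C)[C:6](c1ccc(C#N)cc1)=[O:5]`

On the silicon, Si1, sit two methyl groups and one hydrogen; on the carbonyl carbon, C6, sit a benzene ring and the oxygen O5, and that ring carries a cyano group para to the ring carbon bonded to C6: `C[SiH:1](C)[C:6](c1ccc(C#N)cc1)=[O:5]>>C[SiH:1](C)[O:5][C:6]c1ccc(C#N)cc1`. The step drawn here, read from left to right, is a 1,2-shift of silicon from carbon to oxygen in an acylsilane. The reactant is a neutral molecule with no formal charges, and its carbonyl group stands between the silicon and the ring. Three atoms react: Si1, C6 and O5. As drawn, Si1 is bonded to C6, and O5 is bonded to C6 alone, by a double bond. The Si1-C6 bond breaks, and the new Si1-O5 bond forms. C6-O5 drops to a single bond. In the product, O5 bears two single bonds, one to Si1 and one to C6. C6 is now a neutral carbene carbon: it bears two bonds, to O5 and to the ring, with no hydrogen and no formal charge. Both barriers are electronic energies in the gas phase, counted from the reactant at its lowest located minimum, on geometries from B3LYP-D3(BJ)/def2-SVP. 30.2 kcal/mol at M06-2X/def2-TZVP, 30.0 kcal/mol at ωB97M-V/def2-TZVP: this step's barrier moves by -0.2 kcal/mol between the two. For that change the class's median is -0.2 kcal/mol over 87 steps computed alike; eight of ten lie between -0.4 kcal/mol and 0.0 kcal/mol; this step lies inside that span. In the median the class hardly moves, by -0.2 kcal/mol: what matters is the allowance; for a next step of this class computed alike, add the class's median to its barrier at M06-2X/def2-TZVP and allow 0.2 kcal/mol either way for the barrier at ωB97M-V/def2-TZVP: it held in eight of ten or more of these steps. Left as it stands, this step's 30.2 kcal/mol at M06-2X/def2-TZVP lies 0.2 kcal/mol from its barrier at ωB97M-V/def2-TZVP; the class's median added gives a sum of 30.0 kcal/mol, 0.0 kcal/mol away: within the allowance. This step is not among the 87 steps counted.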